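`Fc1ccccc1/[CH:9]=[CH:5]/[O:1][CH2:7][C:6]#[CH:8]`

Ring first. At the transition state the reacting atoms form a ring of six atoms, and the sequence round it is C9, C5, O1, C7, C6, C8 and back to C9.

As drawn, the step is `Fc1ccccc1/[CH:9]=[CH:5]/[O:1][CH2:7][C:6]#[CH:8]>>Fc1ccccc1[C@@H:9]([CH:8]=[C:6]=[CH2:7])[CH:5]=[O:1]`. As drawn, from left to right, this step is a propargyl Claisen-type [3,3]-sigmatropic rearrangement to an allene.

Left side. C9 carries the fluorophenyl ring and a hydrogen, and a double bond joins it to C5. C5 holds O1, and O1 is an ether oxygen with C7 as its second neighbour. C7 is a methylene, bonded to C6, and C6 is triple-bonded to C8, the terminal alkyne carbon.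

Right side. C9 carries the fluorophenyl ring, has C5 and C8 as neighbours and is a stereocentre. C5 is an aldehyde carbon with O1 double-bonded to it. C8, C6 and C7 make up the allene, with C7 as its methylene end.

Setting the two sides against each other: C9-C8 forms and O1-C7 breaks. C9-C5 drops to a single bond and C5-O1 rises to a double bond. C7-C6 rises to a double bond, and C6-C8 goes from a triple bond to a double bond.

Left open by the drawing: the place of the transition state on the path, its height, and the energy of the whole step.

Conventions for these notes: energies are given in electronic energy at B3LYP-D3(BJ)/def2-SVP in the gas phase, unless something else is named, and a barrier is counted from the minimum at the reactant end of the path. Second convention: charges are IAO charges and bond orders are Wiberg bond orders in the IAO basis.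

The path runs in one stage. Atoms to watch along the path: C9 with C8, and O1 with C7. For those atoms, at 3% of the stretch of the path in which the bonds change the electronic energy at B3LYP-D3(BJ)/def2-SVP in the gas phase is 14.9 kcal/mol above the minimum at the reactant end of the path, with C9-C8 at 2.62 Å (bond order 0.04), O1-C7 at 1.47 Å (0.88).

Where does the transition state lie? The transition state comes at 39% of the stretch of the path in which the bonds change.

How high is it? The calculation gives a 25.9 kcal/mol barrier in electronic energy above the minimum at the reactant end of the path at B3LYP-D3(BJ)/def2-SVP in the gas phase. Next to it stands a 30.2 kcal/mol barrier in electronic energy above the minimum at the reactant end of the path at ωB97M-V/def2-TZVP//B3LYP-D3(BJ)/def2-SVP in the gas phase.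

How far have the forming and breaking bonds come at the transition state? The two forming and breaking bonds have made 39% of their change in bond order at the transition state, on average: by that measure (under 40% early, over 60% late) it is early; where it lies on the way, in per cent of the stretch, is another measure.

Then the same atoms again, C9 with C8 and O1 with C7: at 97% of the stretch of the path in which the bonds change the electronic energy at B3LYP-D3(BJ)/def2-SVP in the gas phase is 4.5 kcal/mol below the minimum at the reactant end of the path, with C9-C8 at 1.59 Å (bond order 0.91), O1-C7 at 2.44 Å (0.03). At 97% of that stretch the path is not yet at its end: the energy there lies 15.7 kcal/mol above the minimum at the product end of the path. The step has a reaction energy in electronic energy between the minima at the two ends of the path at B3LYP-D3(BJ)/def2-SVP in the gas phase that comes to -20.2 kcal/mol.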